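`CC(C)/[CH:7]=[S+:2]/[O-:8].CC[C:6]#[CH:5]`

C7-C6 and O8-C5 are the two bonds that form: the carbon end of the three-atom unit in `CC(C)/[CH:7]=[S+:2]/[O-:8]` bonds to the ethyl-bearing carbon of `CC[C:6]#[CH:5]`, and its oxygen end bonds to the terminal carbon of that same molecule. In the same step C7-S2 drops to a single bond, and C6-C5 goes from a triple bond to a double bond. At the transition state the reacting atoms form a ring of five atoms.

The first molecule is neutral overall but is drawn with formal charges: S2 carries a positive charge and O8 a negative one. Its heavy-atom chain runs from C7 through S2 to O8. C7 bears one hydrogen and an isopropyl group, and S2 carries no carbon group beyond C7. Across the double bond between C7 and S2, the isopropyl group and O8 are drawn trans to each other.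

The second molecule is a four-carbon chain with its triple bond at the end. C5 carries one hydrogen and C6 carries an ethyl group, and these are the two groups on the triple bond.

The product, `CC[C:6]1=[CH:5][O:8][S:2][C@H:7]1C(C)C`, is a five-membered ring with no formal charges, and its ring atoms run C6, C5, O8, S2, C7 and back to C6. S2 links O8 to C7, and O8 stands between S2 and C5. The one carbon-carbon double bond of the ring lies between C5 and C6. The isopropyl group stays on C7, which also keeps its hydrogen and is drawn as a stereocentre of one configuration. The ethyl group stays on C6, and C6 is joined directly to C7, so the two alkyl groups end up on neighbouring ring atoms. The hydrogen on C5 remains there, on the ring carbon next to O8.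

As drawn, this reaction is a 1,3-dipolar cycloaddition of a sulfine (a thiocarbonyl oxide) to an alkyne; a card of that class is counted over 49 such reactions that we have computed ourselves, each with a path that joins its two ends; all of them are computed here along the path that bonds the substituted carbon of the alkyne to the carbon end of the dipole, and vary in the group trans to the oxygen on the thiocarbonyl S-oxide's hydrogen-bearing carbon and in the group on the triple bond. The level is ωB97M-V/def2-TZVP//B3LYP-D3(BJ)/def2-SVP in the gas phase, the energies are electronic, and a barrier counts from the separated molecules. From 14.8 kcal/mol to 23.4 kcal/mol run the middle eight tenths of the card's barriers; the median of all is 16.8 kcal/mol. Tried on its own members, each left out in turn, the median of the others misses the calculated barrier by 2.6 kcal/mol on the mean; 53% of these estimates lie within two kcal/mol. For this reaction the estimate, the median of the other members, is 16.8 kcal/mol. The calculation gives a barrier of 23.5 kcal/mol. Among the card's barriers this one lies at the upper edge of the span that holds eight of ten. The estimate came out 6.7 kcal/mol too low, a miss larger than the card's mean error of 2.6 kcal/mol. At the saddle point, for C7-C6 eight of ten of the card's reactions have 2.29 Å to 2.43 Å, the card estimates 2.35 Å, and the calculation gives 2.26 Å; for O8-C5 eight of ten of the card's reactions have 1.92 Å to 2.09 Å, the card estimates 2.02 Å, and the calculation gives 2.11 Å. By how far its bonds have changed, this is an early transition state.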